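How do these two molecules become one ring in `[CH:3]#[N+:1][NH-:4].CC(C)([N+](=O)[O-])[CH:7]=[O:5]>>CC(C)([N+](=O)[O-])[C@H:7]1[NH:4][N:1]=[CH:3][O:5]1`, and how high is the way over?

Let us start from the drawing, atom by atom. The left molecule, `[CH:3]#[N+:1][NH-:4]`, is a chain of three heavy atoms. C3 sits at one end, with a single hydrogen on it and a triple bond to N1. N1 stands in the middle and carries the formal positive charge. N4 sits at the other end, with one hydrogen and the formal negative charge. The right molecule, `CC(C)([N+](=O)[O-])[CH:7]=[O:5]`, has its carbonyl group at C7 and O5. C7 also carries one hydrogen, and next to it stands a carbon bearing two methyl groups and a nitro group. Those groups stay untouched in the drawing of the product, `CC(C)([N+](=O)[O-])[C@H:7]1[NH:4][N:1]=[CH:3][O:5]1`. That product holds a five-membered ring running C7, N4, N1, C3, O5 and back to C7. Two bonds form, C3-O5 and N4-C7, while N1-C3 drops from a triple to a double bond and O5-C7 drops to a single bond. What the drawing leaves open is the height of the way over and the place of its highest point.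

The step drawn here, read from left to right, is a 1,3-dipolar cycloaddition of a nitrile imine to a carbonyl group. The path runs in one stage.

Now we can walk along the path, and two conventions come along. The level is B3LYP-D3(BJ)/def2-SVP in the gas phase and the energies are given in electronic energy, unless something else is named; a barrier is counted from the complex of the two partners. By bond order is meant the Wiberg bond order in the IAO basis.

Watch C3 and O5, and N4 and C7, the atoms of the new bonds: at 24% of the stretch of the path in which the bonds change the electronic energy at B3LYP-D3(BJ)/def2-SVP in the gas phase is 6.3 kcal/mol above the complex of the two partners, with C3-O5 at 2.35 Å (bond order 0.11), N4-C7 at 2.24 Å (0.22).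

Where does the transition state lie? The transition state comes at 43% of the stretch of the path in which the bonds change.

And how high does it stand on the path? The calculation gives an 8.6 kcal/mol barrier in electronic energy above the complex of the two partners at B3LYP-D3(BJ)/def2-SVP in the gas phase, and beside it stands a 9.0 kcal/mol barrier in electronic energy above the complex of the two partners at ωB97M-V/def2-TZVP//B3LYP-D3(BJ)/def2-SVP in the gas phase.

How far have the two new bonds come at that saddle point? The two forming bonds have made 29% of their change in bond order at the transition state, on average: by that measure (under 40% early, over 60% late) it is early; where it lies on the way, in per cent of the stretch, is another measure.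

Now look again at C3-O5 and N4-C7: at 97% of the stretch of the path in which the bonds change the electronic energy at B3LYP-D3(BJ)/def2-SVP in the gas phase is 35.8 kcal/mol below the complex of the two partners, with C3-O5 at 1.48 Å (bond order 0.94), N4-C7 at 1.55 Å (0.94). Note that the point at 97% of that stretch is not the path's end: its energy stands 8.3 kcal/mol above the minimum at the product end of the path. For the whole step, the calculation finds a -44.1 kcal/mol reaction energy in electronic energy between the minima at the two ends of the path at B3LYP-D3(BJ)/def2-SVP in the gas phase.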